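Note to self, start with the groups. In `C/[N+:2]([CH2-:1])=[CH:8]\C#N.CC[C:4]#[CH:5]>>CC[C:4]1=[CH:5][CH2:1][N:2](C)[C@@H:8]1C#N`, C8 of the left-hand molecule carries a cyano group and one hydrogen, N2 carries a methyl group, and C1 is a methylene end; on the right-hand molecule, C4 carries an ethyl group and C5 carries one hydrogen. As drawn, from left to right, this step is a 1,3-dipolar cycloaddition of an azomethine ylide to an alkyne.

The left-hand molecule is neutral overall, with a formal plus charge on N2 and a formal minus charge on C1, and N2 is double-bonded to C8. The right-hand molecule has C4 and C5 joined by a triple bond at the end of its chain. The product side holds one molecule, a five-membered ring with one nitrogen in it. Two bonds are new there: C8-C4 forms between the cyano-bearing carbon and the ethyl-bearing carbon, and C1-C5 forms between the methylene end and the hydrogen-bearing alkyne carbon. C4-C5 is a double bond in the product. The double bond at N2 is gone: N2 has three single bonds, to C1, to C8 and to its methyl group, and the formal charges are gone too. The ethyl and cyano groups sit on neighbouring ring atoms. C8 bears four different groups and is drawn as a stereocentre.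

Both levels are run on one set of geometries, from B3LYP-D3(BJ)/def2-SVP; each reaction energy is taken between the separate, relaxed molecules of the two sides; all energies are electronic energies in the gas phase. From M06-2X/def2-TZVP to ωB97M-V/def2-TZVP this step's reaction energy goes from -72.2 kcal/mol to -77.7 kcal/mol: the reaction energy shifts by -5.5 kcal/mol. Within the class, over 482 counted steps, the median shift is -5.5 kcal/mol and eight of ten fall between -6.7 kcal/mol and -4.3 kcal/mol; this step is among those counted and lies inside that span. For a further step in this class, the class's rule gives that step's reaction energy at ωB97M-V/def2-TZVP as the one at M06-2X/def2-TZVP less 5.5 kcal/mol, give or take 1.2 kcal/mol, that span's farthest reach from its median; such a margin covers the move from one level to the other and says nothing of the error left at the second. On this step -72.2 kcal/mol less 5.5 kcal/mol gives -77.7 kcal/mol, which is the value computed at ωB97M-V/def2-TZVP to the tenth.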